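How high is the barrier to turning the outer ring of this biaryl? The drawing gives `c1c[c:6]([c:8](-[c:1]2[cH:10]c(cc(-c3[nH]c4c(cc(/C(=N/[H])N)cc4)n3)[c:9]2[OH:2])[C@@H](C(=O)O)CC(O)=O)[cH:5]c1)[CH3:3]`. The step is the passage of two joined aromatic rings through a common plane. The moving ring is the outer benzene ring, joined through C8-C1 to a phenol ring that also holds a benzimidazole with its amidine and a side chain of carboxylic acid groups. Around C8-C1, C9 bears a hydroxy group, C10 bears a hydrogen, C6 bears a methyl group and C5 bears a hydrogen. The source of the geometries and energies is the neural network potential OrbMol v2.

The forecaster took the named passage as the gentler of the planar routes, reasoning that methyl met hydrogen and hydrogen met oxygen, with no head-on meeting of methyl and hydroxyl. It supposed that the hydroxyl hydrogen stayed held by a hydrogen bond to the benzimidazole nitrogen on the far side of C9, pointing away from the biaryl bond throughout the turn. Only the oxygen lone pairs then faced H5, a contact judged cheap and perhaps faintly attractive as the rings came level. Most of the cost was placed in the methyl pressing against H10, which was thought to bend C8-C1 in the plane and stretch it somewhat, while the conjugation regained at planarity was taken to repay a little of that strain. The acid groups and the amidine were set aside as too distant from the moving ring to matter. At the outset, the forecaster reasoned, the methyl and hydroxyl together held the rings well twisted, a little beyond an unsubstituted biaryl and about as far as a doubly ortho-substituted one.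

The potential mimics ωB97M-V in def2-TZVPD. At the top C6 faces C10 and C5 faces C9. The torsion angle C6-C8-C1-C9 measures 180° at the top. The twist about C8-C1 reads 0° at the top, against about 65° at the outset and about 70° at the finish. The guess of 60° for the twist at the start was about 5° too narrow. Where C6 passes C10, H3···H10 closes to 1.87 Å at the top. At the top, where C5 meets C9, H5···O2 is down to 1.92 Å. C8-C1 is 1.51 Å at the top, against 1.49 Å at the outset and 1.49 Å at the finish. The angle C8-C1-C10 goes from 120° through 121° at the top to 120°. Gas-phase electronic energy is meant, counted from the starting minimum, unless noted. The path crosses a saddle point 13.2 kcal/mol above the start in electronic energy and carries a barrier of 15.2 kcal/mol in free energy at 298 K, low modes treated after Grimme. The path was traced from one initial conformer. On the barrier in electronic energy the forecaster said 9.0 kcal/mol, which is 4.2 kcal/mol too low. End minus start comes to 0.7 kcal/mol in electronic energy, and the two count as level. In free energy at 298 K the end lies at 0.3 kcal/mol against the start. The passage with C6 facing C9 was not computed.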